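At the reactant end of the path stands `CC(C)C1(C(=O)N=[N+]=[N-])CC1`, and the whole step as drawn is `CC(C)[C:5]1([C:4](=O)[N:3]=[N+:7]=[N-:1])CC1>>CC(C)[C:5]1([N:3]=[C:4]=O)CC1.[N:7]#[N:1]`.

As drawn, from left to right, this step is a Curtius rearrangement.

What does the reactant hold? It has a three-membered carbon ring. One ring carbon, C5, carries an isopropyl group and the carbonyl carbon C4, so C5 has four carbon neighbours, two of them in the ring. C4 bears a doubly bonded oxygen and a single bond to N3. From there runs a chain of three nitrogens, N3, N7 and N1, joined by two double bonds, with a formal positive charge on N7 and a formal negative charge on N1.

What stands on the other side of the arrow? The ring and the isopropyl group appear again, unchanged as drawn, and C5 is now bonded to N3. N3 is doubly bonded to C4, and C4 keeps its oxygen. N7 and N1 stand apart as a molecule of their own, with a triple bond between them.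

Which bonds must change? Reading the two sides against each other gives the list. C5-N3 forms. C5-C4 breaks, and N3-N7 breaks. C4-N3 rises to a double bond, and N7-N1 rises to a triple bond. So C5 exchanges one neighbour for another, and the two outer nitrogens go.

Three questions stay open. Where on the path does the transition state lie? How high is it? And do the bonds change together or one after the other?

For the energies, energies are given in electronic energy at B3LYP-D3(BJ)/def2-SVP in the gas phase, unless something else is named, and a barrier is counted from the minimum at the reactant end of the path. For the bonds, charges are IAO charges and bond orders are Wiberg bond orders in the IAO basis.

Take the place of the transition state. The transition state lies at 23% of the stretch of the path in which the bonds change, and judged by how far the bond changes have come, the transition state is early. At that saddle point the eye goes to three links: the one from C5 to N3, the one from C5 to C4, and the one from N3 to N7. In the calculation, 23% into the stretch of the path in which the bonds change, the electronic energy at B3LYP-D3(BJ)/def2-SVP in the gas phase stands at 38.7 kcal/mol above the minimum at the reactant end of the path; C5-N3 is 2.16 Å long (bond order 0.17), C5-C4 is 1.57 Å long (0.79), N3-N7 is 1.79 Å long (0.49).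

How high is the pass? The climb comes out as a barrier of 38.7 kcal/mol in electronic energy above the minimum at the reactant end of the path at B3LYP-D3(BJ)/def2-SVP in the gas phase. Beside it stands a barrier of 30.4 kcal/mol in electronic energy above the minimum at the reactant end of the path at ωB97M-V/def2-TZVP//B3LYP-D3(BJ)/def2-SVP in the gas phase.

Now the sequence of the changes. Is there one stretch of change or several? Along the path the bonds change in one stage. How does the link between the nitrogens stand against the two bonds at C5? Along the path N3-N7 changes before C5-N3, and along the path C5-C4 lags behind N3-N7. And the two bonds at C5, seen against each other? Along the path C5-C4 and C5-N3 change together.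

Next comes a point beyond the saddle point, and again the eye goes to the two bonds at C5 and to the link between N3 and N7. Here, 75% into the stretch of the path in which the bonds change, the electronic energy at B3LYP-D3(BJ)/def2-SVP in the gas phase stands at 12.0 kcal/mol below the minimum at the reactant end of the path; C5-N3 is 1.56 Å long (bond order 0.81), C5-C4 is 1.97 Å long (0.13), N3-N7 is 2.56 Å long (0.01). At 75% of that stretch the path is not yet at its end: the energy there lies 32.7 kcal/mol above the minimum at the product end of the path. The calculation gives a reaction energy of -44.7 kcal/mol in electronic energy between the minima at the two ends of the path at B3LYP-D3(BJ)/def2-SVP in the gas phase. With the geometries unchanged, a better level, ωB97M-V/def2-TZVP, gives this step a reaction energy of -52.8 kcal/mol.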